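How does the aldehyde `O=CCF` add across the diene `C=CC(=C)CC`, and what barrier does each way of adding have?

Good question; let us start with the drawing and leave the energies for later. Write one way of adding with its reacting atoms labelled: `CC[C:2]([CH:6]=[CH2:8])=[CH2:1].FC[CH:9]=[O:5]>>CC[C:2]1=[CH:6][CH2:8][C@@H:9](CF)[O:5][CH2:1]1`. On the diene, the ethyl group sits on C2. C2 carries the methylene end C1 and is also joined to C6. C6 bears one hydrogen and carries the second methylene end C8. The two ends of the diene therefore differ: C1 stands next to the carbon with the ethyl group, and C8 is attached to a carbon with a hydrogen. On the aldehyde, C9 carries a hydrogen and the fluoromethyl group, and it is double-bonded to O5.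

A ring of six atoms closes: C1, C2, C6, C8, C9 and O5. This can happen in two ways. On the para paths C8-C9 and C1-O5 form, giving `CC[C:2]1=[CH:6][CH2:8][C@@H:9](CF)[O:5][CH2:1]1`. On the meta paths C1-C9 and C8-O5 form, giving `CC[C:2]1=[CH:6][CH2:8][O:5][C@H:9](CF)[CH2:1]1` on the endo path and `CC[C:2]1=[CH:6][CH2:8][O:5][C@@H:9](CF)[CH2:1]1` on the exo path. These are mirror images, and the hand drawn is arbitrary: each path gives both enantiomers. Whichever pair forms, C9-O5 drops to a single bond, C1-C2 drops to a single bond, C6-C8 drops to a single bond, and C2-C6 gains double-bond character. Each pair of new bonds has an endo path and an exo path. That gives four paths: exo para, endo meta, endo para and exo meta.

What would one expect from the structures alone? The forecaster reasoned that the ethyl group on C2 would push the largest share of the diene's occupied frontier orbital onto C1. It reasoned that C9 would be the electrophilic atom of the aldehyde and O5 the nucleophilic one. The forecaster judged that C1 bonding to C9 would be the best match. It expected that both meta paths would lie below both para paths. The forecaster assumed that the fluoromethyl group would offer no orbital help in the endo form and would only get in the diene's way. It expected that each exo path would lie slightly below its endo partner.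

Now for energies: unless something else is named, an energy here is an electronic energy at ωB97M-V/def2-TZVP on geometries from B3LYP-D3(BJ)/def2-SVP in the gas phase and a barrier is counted from the separated molecules. As to the four barriers, the blind forecast that the barriers would rise in the order the exo meta path, the endo meta path, the exo para path and the endo para path does not hold: in rising order of the barrier in electronic energy above the separated molecules at ωB97M-V/def2-TZVP//B3LYP-D3(BJ)/def2-SVP in the gas phase: the endo meta path, 20.3 kcal/mol; the exo meta path, 22.6 kcal/mol, and the endo para path, 23.0 kcal/mol, about the same; the exo para path, 24.3 kcal/mol.

Let us walk each path up to its transition state, where the reacting atoms form a ring of six atoms. The bond orders are of Wiberg's kind, in the IAO basis, at B3LYP-D3(BJ)/def2-SVP.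

Begin with the exo para path, which closes C8-C9 and C1-O5. The optimised structure has lengths of 2.06 Å for C8-C9 and 2.06 Å for C1-O5 at the transition state of the exo para path. By bond order, the two forming bonds have made 40% of their change in bond order on average, with a synchronicity of 0.85 at the transition state of the exo para path. The transition state of the exo para path is central.

Next is the endo meta path, which closes C1-C9 and C8-O5. Its geometry shows lengths of 2.01 Å for C1-C9 and 2.11 Å for C8-O5 at the transition state of the endo meta path. In bond order, the two forming bonds have made 40% of their change in bond order on average, and C1-C9 is further along than C8-O5 at the transition state of the endo meta path. Alongside stands a synchronicity of 0.80 at the transition state of the endo meta path, and the transition state of the endo meta path is early.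

The endo para path closes the same two bonds as the exo para path. Its two distances are lengths of 2.03 Å for C8-C9 and 2.07 Å for C1-O5 at the transition state of the endo para path. Here the two forming bonds have made 41% of their change in bond order on average, at a synchronicity of 0.85 at the transition state of the endo para path. The transition state of the endo para path is central.

The exo meta path closes the same two bonds as the endo meta path. The calculation has lengths of 2.02 Å for C1-C9 and 2.12 Å for C8-O5 at the transition state of the exo meta path. At this point the two forming bonds have made 39% of their change in bond order on average, and C1-C9 is further along than C8-O5 at the transition state of the exo meta path. Alongside stands a synchronicity of 0.79 at the transition state of the exo meta path, and the transition state of the exo meta path is early.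

Past the transition states come the products, and in rising order of the reaction energy in electronic energy between the separate, relaxed molecules of the two sides at ωB97M-V/def2-TZVP//B3LYP-D3(BJ)/def2-SVP in the gas phase: the exo meta path, -30.9 kcal/mol, and the endo meta path, -30.7 kcal/mol, and the endo para path, -30.7 kcal/mol, and the exo para path, -30.7 kcal/mol, about the same. The small gap between the reaction energies of the meta paths can only come from the conformers computed. The four barriers cover a range of 4.0 kcal/mol between the lowest and the highest value of the barrier in electronic energy above the separated molecules at ωB97M-V/def2-TZVP//B3LYP-D3(BJ)/def2-SVP in the gas phase in the series.

Now put the two meta paths side by side. The endo meta path is favoured over the exo meta path, of the paths computed. In numbers, the barrier in electronic energy above the separated molecules at ωB97M-V/def2-TZVP//B3LYP-D3(BJ)/def2-SVP in the gas phase of the endo meta path lies 2.3 kcal/mol below that of the exo meta path. Set beside those numbers, the level used for the geometries gives a barrier of 13.6 kcal/mol in electronic energy above the separated molecules at B3LYP-D3(BJ)/def2-SVP in the gas phase on the endo meta path. Next to it stands a barrier of 16.5 kcal/mol in electronic energy above the separated molecules at B3LYP-D3(BJ)/def2-SVP in the gas phase on the exo meta path.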